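Bonds to keep track of in `CC(C)CCn1nc(-c2nccs2)[c:9]([O-:6])c(C2=NS(=O)(=O)c3cc(OCC(N)=O)ccc3N2)c1=O.[CH3:2][Br:7]>>CC(C)CCn1nc(-c2nccs2)[c:9]([O:6][CH3:2])c(C2=NS(=O)(=O)c3cc(OCC(N)=O)ccc3N2)c1=O.[Br-:7]`: O6-C2 forms, C2-Br7 breaks. As drawn, from left to right, this step is a displacement of halide from an alkyl halide by an aryloxide.

Structure check. The substrate's central ring has six atoms, two of them adjacent nitrogens. O6 sits on C9 of that ring and holds the formal negative charge. One ring neighbour of C9 bears a thiazole ring; the other bears a fused bicyclic group with a sulfonyl unit. C2, in the other partner, is a plain methyl carbon: three hydrogens and Br7.

Open questions for myself: how long is C2-Br7 in the reactant, and how far apart are O6 and C2 at the saddle point? What is the geometry at C2 there? How much bond order sits on each side of C2? Which partner gives electrons? And how high is the barrier?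

Begin with the bond that has to go: the bromomethane shows a C2-Br7 distance of 1.94 Å at the reactant end of the path. The saddle point has lengths of 1.82 Å for O6-C2 and 2.59 Å for C2-Br7 at the transition state. For comparison, the product carries an O6-C2 distance of 1.43 Å at the product end of the path.

Geometry at C2 next: does O6 stand opposite Br7? The optimised saddle point has an angle O6-C2-Br7 of 172° at the transition state.

A note for the next numbers: charges are GFN2-xTB charges and bond orders are Wiberg bond orders from GFN2-xTB, on the potential's geometries. For the two bonds at C2, the saddle point has an O6-C2 bond order of 0.49 at the transition state alongside a C2-Br7 bond order of 0.39. What about C9-O6, the bond that holds the attacking oxygen on its ring? The same structure has a C9-O6 bond order of 1.23.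

Now the electrons. In the calculation, the substrate has given up charge at the transition state, while the bromomethane has taken up charge at the transition state.

Finally the height, with its convention: unless the sentence names something else, read every energy as electronic energy from OrbMol v2 in the gas phase and every barrier as measured from the complex of the two partners. The level is a learned one: OrbMol v2, a neural network potential that copies ωB97M-V/def2-TZVPD; only one starting conformer was followed. The step comes out with a barrier of 32.0 kcal/mol.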